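What the forecaster could see was the pair of drawn structures, the list of bonds that change, and the question; what it could not see was any energy, any distance or any bond order from the calculation. The reactant is `C[C:4]1=[CH:9]C[C:7](O)=[CH:3]C1`, a six-membered ring with two double bonds, each flanked on both sides by a methylene group. C4 carries the methyl group and C7 the hydroxyl group, while C9 and C3 each carry a hydrogen. The product is `C[C@:4]12C[C@H:3]1[C@@:7]1(O)C[C@H:9]12`. Reading one structure against the other, C7-C9 forms and C4-C3 forms. Each of these two pairs of atoms is bridged by one methylene carbon in the reactant, so each new bond closes a three-membered ring. C4, C9, C7 and C3 end up joined in a four-membered ring. C7-C3 drops to a single bond, and C4-C9 drops to a single bond.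

From this the forecaster reasoned that the step is a thermal closure of two double bonds onto each other. It reasoned that such a closure lacks orbital-symmetry allowance, so that the barrier should be very large on electronic grounds alone. The forecaster argued that building three small rings in one event would push the barrier up further. It expected a value in the region where thermal homolysis could compete. The forecaster judged that the methyl and hydroxyl groups would count for little, and it thought that the hydroxyl group would support a developing radical-like centre better than the methyl group. The forecaster inferred that C7-C9 should therefore be the somewhat shorter of the two forming bonds at the saddle point. It also assumed that the product would lie high above the reactant in energy, so that the transition state should be late and the new bonds should already be considerably shortened.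

The geometry comes before the energies. In the optimised saddle point the reacting atoms form a ring of four atoms, and the path runs in one stage. On the hydroxyl-bearing side, the structure has a C7-C9 distance of 2.21 Å at the transition state, to be set against a C7-C9 distance of 1.52 Å at the product end of the path. The blind forecast of 2.00 Å for C7-C9 at the transition state came out 0.21 Å too short. On the methyl-bearing side, the same structure shows a C4-C3 distance of 1.70 Å, and the bond ends as a C4-C3 distance of 1.52 Å at the product end of the path. For this second distance, the blind forecast of 2.05 Å for C4-C3 at the transition state came out 0.35 Å too long.

How far each bond has come is a matter of bond order, and a convention is needed: by bond order is meant the Wiberg bond order in the IAO basis, by charge the IAO charge, at B3LYP-D3(BJ)/def2-SVP. The two new bonds carry a bond order of 0.23 for C7-C9 at the transition state and a bond order of 0.60 for C4-C3. The two former double bonds stand at a bond order of 1.14 for C7-C3 and a bond order of 1.02 for C4-C9. Expressed as progress, C7-C9 has made 24% of its change in bond order, whereas C4-C3 has made 64% of its change in bond order. The charges give a further view of the four atoms. C9 goes from a charge of -0.16 e on C9 at the reactant end of the path to a charge of -0.51 e on C9 at the transition state. C7 goes from a charge of 0.20 e on C7 at the reactant end of the path to a charge of 0.36 e on C7 at the transition state. As to the position of the saddle point along the path, on average the two forming bonds stand at 44% of their change in bond order. The blind forecast that the transition state would be late does not hold: the transition state is central.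

The energies remain, and their convention is this: unless something else is named, an energy here is an electronic energy at ωB97M-V/def2-TZVP on geometries from B3LYP-D3(BJ)/def2-SVP in the gas phase, and a barrier is counted from the minimum at the reactant end of the path. Between its two ends the step has a 60.8 kcal/mol reaction energy in electronic energy between the minima at the two ends of the path at ωB97M-V/def2-TZVP//B3LYP-D3(BJ)/def2-SVP in the gas phase. Two other functionals were applied to the same structures; one yields a barrier of 92.7 kcal/mol in electronic energy above the minimum at the reactant end of the path at B3LYP-D3(BJ)/def2-SVP in the gas phase. The other yields a barrier of 89.2 kcal/mol in electronic energy above the minimum at the reactant end of the path at M06-2X/def2-TZVP//B3LYP-D3(BJ)/def2-SVP in the gas phase. The reference calculation arrives at a barrier of 88.7 kcal/mol in electronic energy above the minimum at the reactant end of the path at ωB97M-V/def2-TZVP//B3LYP-D3(BJ)/def2-SVP in the gas phase. On this quantity, the blind forecast of 65.0 kcal/mol for the barrier in electronic energy above the minimum at the reactant end of the path at ωB97M-V/def2-TZVP//B3LYP-D3(BJ)/def2-SVP in the gas phase came out 23.7 kcal/mol too low.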